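`CC[C:7](CC)=[N+:1](C)[BH-:9](C)C`

The bonds to be made and broken are H9-C7, which forms, and B9-H9, which breaks, in the step `CC[C:7](CC)=[N+:1](C)[BH-:9](C)C>>CC[CH:7](CC)[N:1](C)[B:9](C)C`. The step drawn here, read from left to right, is a hydride shift from boron to carbon in the Lewis adduct of a borane and an imine. The step starts from the Lewis adduct of the borane and the imine, and the B-N bond stays; the saddle point and the path are computed here for that adduct alone, in the gas phase.

The reactant is one molecule that carries two formal charges: N1 bears the positive charge and B9 the negative one. C7 carries two ethyl groups, each attached through its methylene carbon, and is joined to N1 by a double bond. C7 has no hydrogen in this structure. Besides C7, N1 holds a methyl group and B9. Besides N1, B9 holds two methyl groups and H9, its one hydrogen, which gives B9 four neighbours. Neither molecule contains a ring. The product is again one molecule, now with no formal charge on any atom. H9 passes from B9 to C7, and C7 then has four neighbours: the former H9, N1 and the two ethyl groups. C7-N1 drops to a single bond. B9 is left with three neighbours, N1 and the two methyl groups. N1 also has three neighbours, C7, B9 and its methyl group.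

Electronic energies in the gas phase are used throughout; the geometries come from B3LYP-D3(BJ)/def2-SVP and stay the same at both levels; each reaction energy is taken between the reactant and the product, each at its lowest located minimum. This step's reaction energy is -29.8 kcal/mol at B3LYP-D3(BJ)/def2-SVP and -27.9 kcal/mol at B3LYP-D3(BJ)/def2-TZVP, a shift of +1.9 kcal/mol. For this class (108 counted steps), the median shift is +1.3 kcal/mol and eight of ten fall between +0.9 kcal/mol and +1.6 kcal/mol; this step is among those counted and lies over that span. With a further step of this class in hand, add 1.3 kcal/mol to the value at B3LYP-D3(BJ)/def2-SVP, and the result estimates that step's reaction energy at B3LYP-D3(BJ)/def2-TZVP, with a margin of 0.4 kcal/mol (how far that span reaches from its median); such a margin covers the move from one level to the other and says nothing of the error left at the second. Applied to this step, the rule turns -29.8 kcal/mol into -28.5 kcal/mol (plus 1.3 kcal/mol); at B3LYP-D3(BJ)/def2-TZVP the calculation gives -27.9 kcal/mol, 0.6 kcal/mol away, outside the margin; if the 1.3 kcal/mol is left out, the gap comes to 1.9 kcal/mol.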